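Let us start with what stands on the board. The reactant `N[C:4](=[O:5])[CH2:8][CH:7]=[O:9]` has an amide at one end and an aldehyde at the other, joined by the methylene carbon C8. C4 carries the amino group and the carbonyl oxygen O5. C7 carries the aldehyde hydrogen H7 and the oxygen O9. The products are `[O+:9]#[C-:7]` and `N[C:4]([OH:5])=[CH2:8]`.

Now we read off the bonds. O5-H7 forms. C7-H7 breaks. C8-C7 breaks too, and C7 leaves with O9 as carbon monoxide. C7-O9 rises to a triple bond, and in what remains, C4-O5 drops to a single bond and C4-C8 rises to a double bond. The reacting atoms H7, O5, C4, C8 and C7 close a ring of five atoms at the transition state.

What would one expect from the drawing alone? The forecaster reasoned that the hydrogen transfer and the carbon-carbon cleavage are coupled through one cyclic electron flow, so that no intermediate should appear and the path should run in one stage. The forecaster argued that two strong bonds have to break and that the products should lie above the reactant. It reasoned that the barrier should therefore be high, and that the transition state should be late. On the sequence, the forecaster thought that the stretching of C7-H7 would drive the motion. It expected O5-H7 to become short only once the hydrogen had crossed over, so that C7-H7 would change before O5-H7.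

Here we write down our conventions: barriers are counted from the minimum at the reactant end of the path; unless something else is named they are given in electronic energy, in the gas phase, at B3LYP-D3(BJ)/def2-SVP. Also, by bond order is meant the Wiberg bond order in the IAO basis.

Now we walk the path from the reactant end. On its shape: the blind forecast that the path would run in one stage holds: the path has a single stage. The place to stop is the top, where we look at where H7 stands between C7 and O5 and at how long C8-C7 has become: 39% into the stretch of the path in which the bonds change, the electronic energy at B3LYP-D3(BJ)/def2-SVP in the gas phase stands at 45.0 kcal/mol above the minimum at the reactant end of the path; O5-H7 is 1.20 Å long (bond order 0.42), C7-H7 is 1.41 Å long (0.47), C8-C7 is 2.04 Å long (0.49). For the location of that top, the transition state lies at 39% of the stretch of the path in which the bonds change. On the position: the blind forecast that the transition state would be late does not hold: judged by how far the bond changes have come, the transition state is central.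

How high is the climb? The calculation gives a 45.0 kcal/mol barrier in electronic energy above the minimum at the reactant end of the path at B3LYP-D3(BJ)/def2-SVP in the gas phase. Beside it, on the same geometries, the calculation gives a 47.0 kcal/mol barrier in electronic energy above the minimum at the reactant end of the path at ωB97M-V/def2-TZVP//B3LYP-D3(BJ)/def2-SVP in the gas phase. On the height: the blind forecast of 44.0 kcal/mol for the barrier in electronic energy above the minimum at the reactant end of the path at B3LYP-D3(BJ)/def2-SVP in the gas phase came out 1.0 kcal/mol too low, which counts as a hit.

Do the three bonds go one by one? For the hydrogen, O5-H7 and C7-H7 are about equally far along at the transition state. For the carbon skeleton, at the transition state, C8-C7 and C7-H7 are about equally far along. On the sequence: the blind forecast that C7-H7 would change before O5-H7 along the path stays open: the calculation does not settle it.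

What is left is the far end of the stretch. There we look at whether H7 has settled on O5 and at how distant C7 stands from both C8 and H7: 100% into the stretch of the path in which the bonds change, the electronic energy at B3LYP-D3(BJ)/def2-SVP in the gas phase stands at 29.8 kcal/mol above the minimum at the reactant end of the path; O5-H7 is 0.98 Å long (bond order 0.78), C7-H7 is 2.02 Å long (0.08), C8-C7 is 2.68 Å long (0.09).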